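Take the reaction as drawn and read off the groups on its reacting atoms: `C[C:4]1=[C:5](c2cccc([N+](=O)[O-])c2)[CH2:2][C:9](=[O:8])[CH2:7]1>>C[C:4]([C:5](c1cccc([N+](=O)[O-])c1)=[CH2:2])=[CH2:7].[C-:9]#[O+:8]`. The step drawn here, read from left to right, is a cheletropic loss of carbon monoxide from a cyclic ketone to a diene.

What stands on the left? One molecule, a cyclic ketone whose ring holds five atoms, all of them carbon. Which groups sit at the reacting atoms? C9 is the carbonyl carbon, with O8 doubly bonded to it, and its two ring neighbours are C2 and C7. Each of those two neighbours is a methylene carbon with two hydrogens. C2 is bonded to C5, and C7 is bonded to C4. C4 and C5 are the two carbons of the ring's carbon-carbon double bond. C4 carries a methyl group, and C5 carries a phenyl ring with a nitro group at its meta position.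

What stands on the right? Two molecules. One is carbon monoxide, C9 and O8 alone, with a formal minus charge on C9 and a formal plus charge on O8. The other is an open-chain diene whose four-carbon backbone runs C2, C5, C4, C7, with C2 and C7 as its methylene ends.

Which bonds are gone? C2-C9 breaks and C7-C9 breaks, and the ring is open. Which bonds are new? No new pair of atoms is bonded on the product side. C2-C5 rises to a double bond and C4-C7 rises to a double bond, while C5-C4 drops to a single bond. C9-O8 is a double bond in the ketone and a triple bond in carbon monoxide.

Reaction energies are differences between the separate, relaxed molecules of the two sides; one set of geometries, optimised at B3LYP-D3(BJ)/def2-SVP, serves both levels; the comparison is of electronic energies in the gas phase. The reaction energy of this step is 29.7 kcal/mol at B3LYP/def2-SVP, 32.7 kcal/mol at B3LYP-D3(BJ)/def2-SVP: the reaction energy shifts by +3.0 kcal/mol. Over 454 counted steps of this class, the shift has its median at +3.7 kcal/mol; +2.7 kcal/mol to +4.2 kcal/mol holds eight of ten; among those counted, this step lies inside that span. As to a further step of the class, add 3.7 kcal/mol to its reaction energy at B3LYP/def2-SVP to estimate the one at B3LYP-D3(BJ)/def2-SVP, with a margin of 1.0 kcal/mol, as far as that span reaches from the median; it is the shift's spread that the margin measures: how near either level comes to the true value is another matter. This step by the rule: 29.7 kcal/mol plus 3.7 kcal/mol comes to 33.4 kcal/mol; the value computed at B3LYP-D3(BJ)/def2-SVP is 32.7 kcal/mol; the two values lie 0.7 kcal/mol apart, inside the margin. This step's reaction energy is better taken from ωB97M-V/def2-TZVP, which on the same geometries gives +26.6 kcal/mol.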